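Bonds to keep straight in `CC[C@H:5]1[CH:3]=[CH:8][CH2:2][N:6]=[N:4]1>>CC/[CH:5]=[CH:3]\[CH:8]=[CH2:2].[N:6]#[N:4]`: C5-N4 breaks, C2-N6 breaks, C5-C3 rises to a double bond, C8-C2 rises to a double bond, C3-C8 drops to a single bond, and N6-N4 rises to a triple bond. Two bonds break and none forms. The ring of `CC[C@H:5]1[CH:3]=[CH:8][CH2:2][N:6]=[N:4]1` has six atoms, two of them nitrogen. The ethyl group stands on C5, and C2 is a ring methylene. Each broken bond runs from a ring carbon to a nitrogen.

As drawn, from left to right, this step is a retro-Diels-Alder loss of dinitrogen from a 3,6-dihydropyridazine to a diene.

What I need to pin down for later: how high is this saddle point above the reactant, and how does that figure move from one kind of energy to the next? And what happens to it when the geometries stay and the level changes?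

Convention for these notes: barriers are counted from the reactant at its lowest located minimum; unless something else is named they are given in electronic energy, in the gas phase, at ωB97M-V/def2-TZVP//B3LYP-D3(BJ)/def2-SVP. On that footing the calculation gives a barrier of 15.6 kcal/mol in electronic energy above the reactant at its lowest located minimum at ωB97M-V/def2-TZVP//B3LYP-D3(BJ)/def2-SVP in the gas phase.

Now the same saddle point, kind by kind. Zero-point energy comes in next, with a barrier of 13.6 kcal/mol in electronic energy with zero-point energy above the reactant at its lowest located minimum at ωB97M-V/def2-TZVP//B3LYP-D3(BJ)/def2-SVP in the gas phase. Going from electronic energy to electronic energy with zero-point energy at B3LYP-D3(BJ)/def2-SVP in the gas phase lowers the barrier, counted from the reactant at its lowest located minimum, by 2.1 kcal/mol. For the enthalpy I note a barrier of 13.9 kcal/mol in enthalpy above the reactant at its lowest located minimum at ωB97M-V/def2-TZVP//B3LYP-D3(BJ)/def2-SVP in the gas phase. Going from electronic energy to enthalpy at B3LYP-D3(BJ)/def2-SVP in the gas phase lowers the barrier, counted from the reactant at its lowest located minimum, by 1.8 kcal/mol. The free energy comes out as a barrier of 13.2 kcal/mol in free energy (harmonic, 1 atm) above the reactant at its lowest located minimum at ωB97M-V/def2-TZVP//B3LYP-D3(BJ)/def2-SVP in the gas phase. Going from electronic energy to free energy (harmonic, 1 atm) at B3LYP-D3(BJ)/def2-SVP in the gas phase lowers the barrier, counted from the reactant at its lowest located minimum, by 2.4 kcal/mol. With the low-mode treatment switched on, the same saddle point has a barrier of 13.3 kcal/mol in free energy (low modes after Grimme, 1 atm) above the reactant at its lowest located minimum at ωB97M-V/def2-TZVP//B3LYP-D3(BJ)/def2-SVP in the gas phase.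

The standard state is the reference concentration at which every dissolved species of a free energy is counted. Moving to that reference, the harmonic entry is a barrier of 13.2 kcal/mol in free energy (harmonic, 1 M) above the reactant at its lowest located minimum at ωB97M-V/def2-TZVP//B3LYP-D3(BJ)/def2-SVP in the gas phase. With the low-mode treatment as well, the entry is a barrier of 13.3 kcal/mol in free energy (low modes after Grimme, 1 M) above the reactant at its lowest located minimum at ωB97M-V/def2-TZVP//B3LYP-D3(BJ)/def2-SVP in the gas phase.

Next the level of theory, on unchanged geometries. With the saddle point and the minima on both sides kept as optimised at B3LYP-D3(BJ)/def2-SVP, the barrier in electronic energy above the reactant at its lowest located minimum in the gas phase comes to 12.2 kcal/mol at B3LYP-D3(BJ)/def2-SVP, 11.3 kcal/mol at B3LYP-D3(BJ)/6-31G(d), 15.5 kcal/mol at M06-2X/6-31G(d), 16.3 kcal/mol at ωB97X-D/def2-TZVP and 15.6 kcal/mol at ωB97M-V/def2-TZVP. Set against the geometry's own level, in electronic energy in the gas phase, the change from B3LYP-D3(BJ)/def2-SVP to B3LYP-D3(BJ)/6-31G(d)//B3LYP-D3(BJ)/def2-SVP moves the barrier, counted from the reactant at its lowest located minimum, by 1.0 kcal/mol, which counts as about the same. In electronic energy in the gas phase, the change from B3LYP-D3(BJ)/def2-SVP to M06-2X/6-31G(d)//B3LYP-D3(BJ)/def2-SVP raises the barrier, counted from the reactant at its lowest located minimum, by 3.3 kcal/mol. In electronic energy in the gas phase, the change from B3LYP-D3(BJ)/def2-SVP to ωB97X-D/def2-TZVP//B3LYP-D3(BJ)/def2-SVP raises the barrier, counted from the reactant at its lowest located minimum, by 4.1 kcal/mol.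

Last, where the step leads. The step ends with a reaction energy in electronic energy between the minima at the two ends of the path at B3LYP-D3(BJ)/def2-SVP in the gas phase that comes to -31.5 kcal/mol. The calculation also has a reaction energy in electronic energy between the minima at the two ends of the path at ωB97M-V/def2-TZVP//B3LYP-D3(BJ)/def2-SVP in the gas phase that comes to -35.4 kcal/mol.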